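The forecaster thought first of a four-centre swap of sigma bonds between two closed-shell molecules. I want to retell that before I touch any number.

Here is what I see drawn. One reactant is `[H]/N=[N:1]/[CH3:2]`, the other is `[H]/N=[CH:7]\C`. The products are `[CH4:2]` and `[H]/N=[N:1]\[C:7](C)=N\[H]`. C2-N1 breaks and C7-H7 breaks. C2-H7 forms and N1-C7 forms. The reacting atoms C2, N1, C7 and H7 make a ring of four atoms at the saddle point.

Now the forecast. The forecaster reasoned that nothing in the structures would help such an exchange. It reasoned that two strong sigma bonds would have to stretch in a tight array, and that the methyl carbon would have to bond through a distorted, flattened shape. The forecaster expected a very high barrier from that. It thought the lone pair on N1 could begin to reach for C7, and it thought the imine pi system could absorb some of the reorganisation. That should take something off the barrier, in the forecaster's view.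

On geometry, the forecaster judged C2-N1 to be the weak bond. It expected that bond to be heavily stretched because the methyl group would have to swing toward H7. The forecaster judged C7-H7 to be the stronger bond. It expected a moderate elongation there, with the hydrogen still closer to C7.

On position, the forecaster pictured a methyl group largely cleaved and a hydrogen only partly handed over. It expected the transition state to be central.

That is the forecast. I turn to the calculation.

The RGD1 data set reports no path followed from this saddle point at a DFT level; it assigned the saddle point to this reaction with a trained classifier. The saddle point and the energies are the set's: electronic energies at B3LYP-D3/TZVP in the gas phase, each side as the set optimised it, each molecule on its own. Ours, at B3LYP-D3(BJ)/def2-SVP on the set's geometries, are the bond orders (Wiberg, IAO basis) and the IAO charges.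

I take the weak bond to begin with. The optimised saddle point has C2-N1 at 2.15 Å at the transition state. On this length, the forecast of 2.15 Å for C2-N1 is exactly the calculated value and counts as a hit.

Next the bond to hydrogen. The same structure shows C7-H7 at 1.22 Å. The forecast of 1.35 Å for C7-H7 is 0.13 Å longer than the calculated value and counts as a hit.

The two forming bonds complete the ring. I find C2-H7 at 1.76 Å and N1-C7 at 1.63 Å.

Lengths are one measure. Bond orders are the other. For the breaking pair, the bond order of C2-N1 at the transition state, 0.42, is smaller than that of C7-H7, 0.61. For the forming pair, the bond order of N1-C7 at the transition state, 0.71, is larger than that of C2-H7, 0.22.

How far has each bond come? I go through them as shares. C2-N1 stands at 60% of its change in bond order at the transition state, and C7-H7 stands at 34% of its change in bond order. N1-C7 stands at 67% of its change in bond order, and C2-H7 stands at 23% of its change in bond order. Across all of them, the four forming and breaking bonds have made 46% of their change in bond order on average. As to where the saddle point lies, the blind forecast that the transition state would be central holds: the transition state is central.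

Now the energies. I take the two sides before the climb. The computed balance is a -7.9 kcal/mol reaction energy. For the way back the calculation has a reverse barrier of 80.6 kcal/mol above the separate products. The forward climb comes out as a barrier above the separate reactants that comes to 72.7 kcal/mol. Regarding that height, the blind forecast of 88.0 kcal/mol for the barrier lies 15.3 kcal/mol over the calculated value. A second calculation, at the more reliable ωB97M-V/def2-TZVP//B3LYP-D3(BJ)/def2-SVP and with each molecule at its lowest located minimum, gives this step a forward barrier of 86.1 kcal/mol.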